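Let us put the step on the board: `FC(F)[CH2:8][OH:6].FC(F)(F)[C:9](c1ccncc1)=[O:5]>>FC(F)[CH:8]=[O:6].FC(F)(F)[C@@H:9](c1ccncc1)[OH:5]`.

The first thing the forecaster thought was that a cyclic passage of both hydrogens would need no charged intermediate. Now we read the drawing. C8 carries the difluoromethyl group, H8 and O6, and H6 sits on O6. C9 carries the trifluoromethyl group and the pyridyl ring, and O5 is its carbonyl oxygen. Two bonds form, H8-C9 and H6-O5, and two break, H8-C8 and O6-H6. C8-O6 rises to a double bond, and C9-O5 drops to a single bond.

With no metal and no acid to polarize the carbonyl, the forecaster expected hard going. The forecaster argued that the trifluoromethyl group and the pyridyl ring would make C9 strongly electrophilic and would ease the step. It reasoned that the difluoromethyl group would make C8 a reluctant donor of H8. The two effects should partly cancel, so the barrier should land somewhat below that of an unactivated transfer. The forecaster judged the overall exchange close to thermoneutral, so the transition state should sit roughly midway. H8-C9 should be long and clearly partial, with H8 roughly equidistant between C8 and C9. The transfer between the oxygens was thought to be easier, so O6-H6 should be stretched only modestly. The forecaster concluded that this would be a central transition state.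

Now we turn to the calculation. The step drawn here, read from left to right, is an uncatalysed transfer of two hydrogens from an alcohol to a carbonyl group. Partner A is `[OH:6][CH2:8]C(F)F`, which bears H8, H6, O6 and C8, and partner B is `[O:5]=[C:9](c1ccncc1)C(F)(F)F`, which bears O5 and C9.

How high is the climb? The level is B3LYP-D3(BJ)/def2-SVP in the gas phase, the energies are given in enthalpy and a barrier is counted from the separated molecules, unless something else is named. We begin the list with a 21.5 kcal/mol barrier above the separated molecules, in electronic energy at B3LYP-D3(BJ)/def2-SVP in the gas phase. Beside it on the board goes a 26.8 kcal/mol barrier above the separated molecules, in enthalpy at M06-2X/6-311+G(d,p)//B3LYP-D3(BJ)/def2-SVP in the gas phase. Next comes a 26.8 kcal/mol barrier above the separated molecules, in enthalpy at ωB97X-D/6-311+G(d,p)//B3LYP-D3(BJ)/def2-SVP in the gas phase. Then we write a 15.3 kcal/mol barrier above the separated molecules, in enthalpy at PBE0-D3(BJ)/def2-SVP//B3LYP-D3(BJ)/def2-SVP in the gas phase. The entry we came for is a 17.3 kcal/mol barrier above the separated molecules, in enthalpy at B3LYP-D3(BJ)/def2-SVP in the gas phase. The blind forecast of 36.0 kcal/mol for the barrier in enthalpy above the separated molecules at B3LYP-D3(BJ)/def2-SVP in the gas phase proved 18.7 kcal/mol too high.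

Between the two ends of the equation the calculation places a 4.1 kcal/mol reaction energy between the separate, relaxed molecules of the two sides, in enthalpy at B3LYP-D3(BJ)/def2-SVP in the gas phase.

Where does the cost of the climb sit? The 52.1 kcal/mol of electronic energy to distort partner A, the 15.7 kcal/mol of electronic energy to distort partner B and the electronic interaction energy of -46.3 kcal/mol between them add up to the barrier of 21.5 kcal/mol in electronic energy above the separated molecules at B3LYP-D3(BJ)/def2-SVP in the gas phase. The electronic distortion energy of partner B at B3LYP-D3(BJ)/def2-SVP in the gas phase, 15.7 kcal/mol, is smaller than that of partner A, 52.1 kcal/mol.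

What about the frontier orbitals? We note the HOMO of partner A at -7.9 eV at B3LYP-D3(BJ)/def2-SVP and the LUMO of partner B at -3.0 eV at B3LYP-D3(BJ)/def2-SVP. The gap from the HOMO of partner A to the LUMO of partner B at B3LYP-D3(BJ)/def2-SVP, 5.0 eV, is smaller than the gap from the HOMO of partner B to the LUMO of partner A at B3LYP-D3(BJ)/def2-SVP, 9.0 eV. The charges are IAO charges and the bond orders are of Wiberg's kind, in the IAO basis. Partner A has given up 0.21 e of charge at the transition state, and partner B has taken up 0.21 e of charge at the transition state.

Does a continuum medium move the barrier? At B3LYP-D3(BJ)/def2-SVP, in electronic energy, the SMD (solvation model based on density) continuum model of acetonitrile in place of the gas phase raises the barrier, counted from the separated molecules, by 1.2 kcal/mol. At B3LYP-D3(BJ)/def2-SVP, in electronic energy, the SMD (solvation model based on density) continuum model of toluene in place of the gas phase raises the barrier, counted from the separated molecules, by 1.2 kcal/mol.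

Let us go back to the atoms and follow the two hydrogens. At the reactant end of the path we have an H8-C8 distance of 1.11 Å at the reactant end of the path and an O6-H6 distance of 0.97 Å. We move on to the transition state, where H8 stands between the two carbons. On the side of C8 the optimised structure has an H8-C8 distance of 1.33 Å at the transition state. On the side of C9 it has an H8-C9 distance of 1.35 Å. The forecast of 1.40 Å for H8-C9 proved 0.05 Å too long, which counts as a hit.

Now H6, between the two oxygens. Here the computed structure has an O6-H6 distance of 1.22 Å. The forecast of 1.15 Å for O6-H6 proved 0.07 Å too short, which counts as a hit. On the far side of H6 stands an H6-O5 distance of 1.17 Å. At the product end of the path we write an H8-C9 distance of 1.10 Å at the product end of the path and an H6-O5 distance of 0.97 Å.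

Lengths alone leave one question open on the board: how far has each bond come? We put the bond orders beside the lengths. For H8 we find a bond order of 0.46 for H8-C8 at the transition state and a bond order of 0.44 for H8-C9. For H6 we find a bond order of 0.41 for O6-H6 and a bond order of 0.46 for H6-O5. The two carbon-oxygen links carry a bond order of 1.34 for C8-O6 and a bond order of 1.29 for C9-O5. The path runs in one stage. H8-C8 has made 50% of its change in bond order at the transition state, and H8-C9 has made 48% of its change in bond order. O6-H6 has made 53% of its change in bond order, and H6-O5 has made 54% of its change in bond order. The four forming and breaking bonds have made 51% of their change in bond order on average. The blind forecast that the transition state would be central holds: this is a central transition state.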